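Two bonds have to be made in `CC[N:9]=[N+:2]=[N-:4].c1cc(C[C:1]#[CH:3])co1>>CC[n:9]1[n:2][n:4][c:1](Cc2ccoc2)[cH:3]1`, and none has to be broken: N9-C3 forms between the substituted end of the azide and the terminal carbon of the alkyne, and N4-C1 forms between the free end of the azide and the internal carbon of the alkyne. The azide is a chain of three nitrogens, N9, N2 and N4, with N9-N2 and N2-N4 drawn as double bonds, a positive formal charge on N2 and a negative one on N4. An ethyl group sits on N9, and N4 carries no substituent. The alkyne has C3-C1 drawn as a triple bond; C3 bears a hydrogen, and C1 bears a methylene group. That methylene group links C1 to a furan ring, at a ring carbon one atom removed from the ring oxygen. The product has a new ring of five atoms, three nitrogens and two carbons, and carries no formal charge. N9 now bears C3 beside its ethyl group, and C1 now bears N4 beside its methylene group. For this reaction's class there is a card (the numbers of one class's reactions, counted together), made from 37 reactions that we computed ourselves; as drawn, each is a 1,3-dipolar cycloaddition of an azide to an alkyne; these reactions all pair an azide with a terminal alkyne; the card takes, of each reaction, the path that bonds the substituted carbon of the alkyne to the terminal nitrogen of the azide. What changes across the card's reactions: the group on the azide's nitrogen and the group on the methylene carbon beside a terminal triple bond; apart from that they are drawn alike. The setting: electronic energy, ωB97M-V/def2-TZVP//B3LYP-D3(BJ)/def2-SVP, the gas phase; a barrier is measured from the separated molecules. 19.4 kcal/mol is the card's median barrier, and 17.6 kcal/mol to 20.5 kcal/mol holds eight of ten of its barriers. With each member left out in turn, the median of the others misses its barrier by 0.8 kcal/mol on the mean and comes within two kcal/mol for 89% of them. For this reaction the estimate, the median of the other members, is 19.4 kcal/mol. This reaction's own calculation finds a barrier of 19.4 kcal/mol. Among the card's barriers this one lies inside the span that holds eight of ten. The estimate meets the calculated barrier to the tenth; the card's mean error is 0.8 kcal/mol. At the saddle point, eight of ten of the card's reactions show N9-C3 at 2.15 Å to 2.21 Å; estimate 2.18 Å, calculation 2.19 Å; eight of ten of the card's reactions show N4-C1 at 2.17 Å to 2.24 Å; estimate 2.20 Å, calculation 2.21 Å. Estimate and calculation alike have the two forming bonds equally long to within 0.03 Å.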